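The question is which bonds change in `Fc1ccccc1[C@H:3]1[CH:7]=[CH:1][CH2:4][N:5]=[N:2]1>>Fc1ccccc1/[CH:3]=[CH:7]\[CH:1]=[CH2:4].[N:5]#[N:2]` and how high the barrier of this step is.

C3-N2 and C4-N5 have to break, and no new connection between atoms is made. The four remaining changes are changes of bond order among atoms that stay bonded. The reactant `Fc1ccccc1[C@H:3]1[CH:7]=[CH:1][CH2:4][N:5]=[N:2]1` is, as drawn, a six-membered ring of four carbons and two adjacent nitrogens. Going round it, C3 carries the ortho-fluorophenyl group and one hydrogen and is bonded to N2 and C7. C7 and C1 share the carbon-carbon double bond of the ring. C4 is a methylene group bonded to C1 and N5, and N5 and N2 share the nitrogen-nitrogen double bond. Each bond that breaks joins a ring nitrogen to a saturated carbon, C3 on one side and C4 on the other.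

Cutting C3-N2 and C4-N5 takes both nitrogens out of the ring as one unit, and N5-N2 leaves as dinitrogen, `[N:5]#[N:2]`. C3, C7, C1 and C4 stay joined as an open chain, the diene `[CH2:4]=[CH:1]/[CH:7]=[CH:3]\c1ccccc1F`. C3-C7 rises to a double bond, C1-C4 rises to a double bond, C7-C1 drops to a single bond, and N5-N2 rises to a triple bond. As drawn, the diene has the aryl group on C3 and a terminal methylene at C4, with the aryl group and the vinyl arm cis across C3-C7. The stereocentre at C3 is gone in the diene. None of the bonds of the ortho-fluorophenyl group stands among those that change.

The height of the barrier is a matter for calculation.

No structure was relaxed in a solvent: each number there rests on single points at the gas-phase geometries and is set against the gas phase; energies are electronic, at B3LYP-D3(BJ)/def2-SVP, the barrier counted from the minimum at the reactant end of the path; 0.5 kcal/mol or less counts as about the same. The calculation finds for this ring opening a barrier of 9.6 kcal/mol in the gas phase. For acetonitrile, the conductor-like model raises the barrier by 2.5 kcal/mol; SMD raises it by 2.9 kcal/mol. For toluene, the conductor-like model raises the barrier by 1.3 kcal/mol; SMD raises it by 1.5 kcal/mol. Of the two solvents in the conductor-like model, acetonitrile gives the higher barrier, by 1.2 kcal/mol. The charges are IAO charges. The labelled atoms are the ring atoms of the reactant as drawn, C3, C7, C1, C4, N5 and N2, and the bonds that change at them are C3-N2 and C4-N5, which break, and C3-C7, C1-C4, N5-N2 and C7-C1, which change in order. The labelled atoms bear about as much charge, whatever its sign, at the transition state as at the reactant end of the path. Of every 100 steps computed alike whose labelled atoms bear about as much charge, signs aside, at the transition state, acetonitrile in the conductor-like model lowers the barrier in 51, leaves it about the same in 33 and raises it in 16: this step is one of the 16 with the higher barrier; in SMD acetonitrile raises this step's barrier.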